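`CC[CH:4]=[N+:1]=[N-:8].N#C[C:6]#[C:2]C#N`

An ethyl group and a single hydrogen stand on C4, the carbon end of a diazo unit, and each of the two alkyne carbons C2 and C6 bears a cyano group. The reaction as drawn is `CC[CH:4]=[N+:1]=[N-:8].N#C[C:6]#[C:2]C#N>>CC[C@@H:4]1[N:1]=[N:8][C:2](C#N)=[C:6]1C#N`. In the diazo partner `CC[CH:4]=[N+:1]=[N-:8]`, the chain runs from C4 through N1 to N8, with a formal positive charge on N1, the middle atom, and a formal negative charge on N8, the end atom. In the other partner `N#C[C:6]#[C:2]C#N`, C2 and C6 are joined by a triple bond, and no hydrogen stands on either of them. With a cyano group on each alkyne carbon, C2 and C6 are equivalent in the drawn alkyne, so either orientation of the two partners leads to the same connectivity. The two ends of the chain, C4 and N8, are the atoms that reach the alkyne, and the product `CC[C@@H:4]1[N:1]=[N:8][C:2](C#N)=[C:6]1C#N` shows where each of them is bound: C4 to C6, and N8 to C2. Two bonds form in this step, C4-C6 and N8-C2. The drawn product has a ring of five atoms: C4, N1, N8, C2 and C6. It carries no formal charge. C4 keeps its hydrogen and its ethyl group and is now a saturated ring carbon with four different substituents, while the cyano groups stay on C2 and C6. At the saddle point the reacting atoms form a ring of five atoms. What the structures leave open is how high the barrier to this saddle point is.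

Each number in a solvent rests on single points at the gas-phase geometries, in electronic energy at B3LYP-D3(BJ)/def2-SVP, and is set against the gas phase; the barrier is counted from the complex of the two partners; up to 0.5 kcal/mol counts as about the same. The calculation finds a barrier of 8.2 kcal/mol in the gas phase. For acetonitrile, the conductor-like model lowers the barrier by 3.5 kcal/mol; SMD lowers it by 3.3 kcal/mol. For toluene, the conductor-like model lowers the barrier by 1.8 kcal/mol; SMD lowers it by 1.4 kcal/mol. In the conductor-like model the barrier comes out 1.7 kcal/mol lower in acetonitrile than in toluene. By charge is meant the IAO charge. The labelled atoms are C4 with its ethyl group, the nitrogens N1 and N8, and the alkyne carbons C2 and C6 with their cyano groups; at them C4-C6 and N8-C2 form, C4-N1 drops to a single bond and C6-C2 drops to a double bond. The labelled atoms bear 0.13 e less charge, whatever its sign, at the transition state than at the reactant end of the path. In every 100 steps computed alike whose labelled atoms bear over 0.10 e less charge, signs aside, at the transition state, acetonitrile in the conductor-like model lowers the barrier in 31, raises it in 33 and leaves it about the same in 36: this step belongs to the 31 with the lower barrier; in SMD acetonitrile lowers this step's barrier.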